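The question is how high the barrier of this step is, and what happens to that number when its starting point or its level of theory changes.

In `Cl[C:3]([CH:7]=[CH2:6])=[CH2:1]` the chlorine sits on C3, next to the reacting end C1, and the other reacting end, C6, is a methylene end joined to C7. In `FC[CH:9]=[O:8]` C9 carries a fluoromethyl group and a double bond to O8. The full reaction is `Cl[C:3]([CH:7]=[CH2:6])=[CH2:1].FC[CH:9]=[O:8]>>FC[C@@H:9]1[CH2:1][C:3](Cl)=[CH:7][CH2:6][O:8]1`. The step drawn here, read from left to right, is a hetero-Diels-Alder reaction of a diene with a heterodienophile. C1-C9 and C6-O8 form as new bonds, and the ring that closes holds six atoms: O8, C9, C1, C3, C7 and C6. C3-C7 rises to a double bond. Each of C1-C3, C7-C6 and C9-O8 drops to a single bond. The transition state is endo, and its reacting atoms form a ring of six atoms.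

From the structures one would expect the strong carbon-oxygen double bond to be a poor pi partner. The barrier should then stand above that of a comparable all-carbon case. The forecaster thought the chlorine on C3 would shift this only slightly. The forecaster reasoned that the fluoromethyl group would make C9 more electrophilic and help the barrier a little. The forecaster argued that the new sigma bonds would make the step downhill in electronic energy. The release should be smaller than in an all-carbon cycloaddition because the carbonyl pi bond was expected to be costly to lose.

Turning to energies, the level is ωB97M-V/def2-TZVP//B3LYP-D3(BJ)/def2-SVP in the gas phase, the energies are given in electronic energy and a barrier is counted from the separated molecules, unless something else is named. The calculation finds a 21.2 kcal/mol barrier in electronic energy above the separated molecules at ωB97M-V/def2-TZVP//B3LYP-D3(BJ)/def2-SVP in the gas phase. The blind forecast of 26.0 kcal/mol for the barrier in electronic energy above the separated molecules at ωB97M-V/def2-TZVP//B3LYP-D3(BJ)/def2-SVP in the gas phase lies 4.8 kcal/mol over the calculated value.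

The second starting point is the complex of the two partners. From that complex the same saddle point has a 23.4 kcal/mol barrier in electronic energy above the complex of the two partners at ωB97M-V/def2-TZVP//B3LYP-D3(BJ)/def2-SVP in the gas phase. The distance between the two zeros also has a value of its own at the level of the geometries. Counted from the complex of the two partners the barrier in electronic energy at B3LYP-D3(BJ)/def2-SVP in the gas phase is 4.4 kcal/mol higher than counted from the separated molecules. One caution: in a basis of this size each partner borrows the other's basis functions once the two are close, which lowers the complex and the transition state by a few kcal/mol against the separated molecules (basis-set superposition).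

Now the geometries stay fixed and only the energy method changes. With the saddle point and the minima on both sides kept as optimised at B3LYP-D3(BJ)/def2-SVP, the barrier in electronic energy above the separated molecules in the gas phase comes to 15.0 kcal/mol at B3LYP-D3(BJ)/def2-SVP, 14.3 kcal/mol at B3LYP-D3(BJ)/6-31G(d), 19.4 kcal/mol at M06-2X/6-311+G(d,p), 16.9 kcal/mol at M06-2X/6-31G(d) and 21.2 kcal/mol at ωB97M-V/def2-TZVP. One shift stays within the functional of the geometries: set against B3LYP-D3(BJ)/def2-SVP, B3LYP-D3(BJ)/6-31G(d)//B3LYP-D3(BJ)/def2-SVP moves the barrier, counted from the separated molecules, by 0.7 kcal/mol: the two values count as about the same; both barriers are in electronic energy in the gas phase. The other functional appears with two basis sets. For the first of them, set against B3LYP-D3(BJ)/def2-SVP, M06-2X/6-31G(d)//B3LYP-D3(BJ)/def2-SVP raises the barrier, counted from the separated molecules, by 1.9 kcal/mol; both barriers are in electronic energy in the gas phase. For the second, set against B3LYP-D3(BJ)/def2-SVP, M06-2X/6-311+G(d,p)//B3LYP-D3(BJ)/def2-SVP raises the barrier, counted from the separated molecules, by 4.4 kcal/mol; both barriers are in electronic energy in the gas phase.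

The step ends in `FC[C@@H]1CC(Cl)=CCO1`. The path has a reaction energy that comes to -26.9 kcal/mol in electronic energy between the minima at the two ends of the path at ωB97M-V/def2-TZVP//B3LYP-D3(BJ)/def2-SVP in the gas phase. The geometry optimisation itself yields a reaction energy that comes to -25.3 kcal/mol in electronic energy between the minima at the two ends of the path at B3LYP-D3(BJ)/def2-SVP in the gas phase. The two sides show a reaction energy that comes to -30.8 kcal/mol in electronic energy between the separate, relaxed molecules of the two sides at ωB97M-V/def2-TZVP//B3LYP-D3(BJ)/def2-SVP in the gas phase. The blind forecast of -21.0 kcal/mol for the reaction energy in electronic energy between the separate, relaxed molecules of the two sides at ωB97M-V/def2-TZVP//B3LYP-D3(BJ)/def2-SVP in the gas phase lies 9.8 kcal/mol over the calculated value.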